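Two molecules stand on the reactant side: a three-atom chain of one carbon and two nitrogens, with formal charges on the two nitrogens, and an alkene that carries a methyl group at one end and a nitro group at the other.

`[CH:5]#[N+:7][NH-:9].C/[CH:6]=[CH:2]/[N+](=O)[O-]>>C[C@H:6]1[CH:5]=[N:7][NH:9][C@@H:2]1[N+](=O)[O-]`

A ring of five atoms closes in the product: C5-C6 forms and N9-C2 forms. Partner A is `[CH:5]#[N+:7][NH-:9]`, which bears C5, N7 and N9, and partner B is `C/[CH:6]=[CH:2]/[N+](=O)[O-]`, which bears C2 and C6. In the calculation the reactant end of the path is one complex in which the two partners lie side by side.

In the order reactant end of the path, transition state, product end, the bonds that change have these Wiberg orders (IAO basis, at B3LYP-D3(BJ)/def2-SVP): C5-C6 0.00, 0.31, 0.99; N9-C2 0.00, 0.18, 1.05; C5-N7 2.18, 2.13, 1.86; C6-C2 1.83, 1.56, 0.98; N7-N9 1.61, 1.52, 1.09.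

The synchronicity at the transition state is 0.71: it is counted only over the bonds that form or break (C5-C6 and N9-C2), not over those that only change their order, and 1 would mean that all of them have gone through the same share of their change in bond order.

The transition state has a single imaginary frequency of 378i cm-1; of the stretching of the two forming bonds in that mode C5-C6 makes up the largest share, 74%.

The chain C5, N7, N9 and the alkene C6-C2 each reach the transition state in a changed shape, and to reach its shape at the transition state partner A needs 9.7 kcal/mol of electronic energy and partner B 5.8 kcal/mol at B3LYP-D3(BJ)/def2-SVP in the gas phase: the larger part of the distortion is partner A's. Across C5-C6 and N9-C2 the calculation finds an electronic interaction energy of -14.6 kcal/mol between the two distorted partners at the transition state at B3LYP-D3(BJ)/def2-SVP in the gas phase.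

Again reactant end, transition state, product end of the path: the labelled atoms' IAO charges, at B3LYP-D3(BJ)/def2-SVP, in e: C5 -0.27, -0.11, -0.05; N7 0.18, 0.12, -0.16; N9 -0.38, -0.33, -0.26; C6 -0.05, -0.10, -0.13; C2 -0.12, -0.13, 0.03.

C5 is the carbon end of the chain: it carries one hydrogen, is joined to the central nitrogen N7, and in the product sits next to the ring carbon that bears the methyl group. At this atom on the way to the transition state C5 has become more positive by 0.16 e: the largest such shift among the labelled atoms.

Reactant end of the path, transition state, product end: in that order, the sum of the Wiberg orders of the changing bonds that end at one atom: C5 (C5-C6 and C5-N7): 2.18, 2.44, 2.85, the transition state's neither the lowest nor the highest of the three by as much as 0.10.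

For the ring closure through C5-C6 and N9-C2 the computed result is a barrier of 4.6 kcal/mol in electronic energy above the separated molecules at ωB97M-V/def2-TZVP//B3LYP-D3(BJ)/def2-SVP in the gas phase.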